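`CC(C)/[CH:9]=[S+:6]/[O-:3].C[C:4](C1CC1)=[CH2:7]>>CC(C)[C@H:9]1[S:6][O:3][CH2:7][C@@:4]1(C)C1CC1`

`CC(C)/[CH:9]=[S+:6]/[O-:3].C[C:4](C(F)F)=[CH2:7]>>CC(C)[C@@H:9]1[S:6][O:3][CH2:7][C@:4]1(C)C(F)F`

One class holds both reactions shown: taken from left to right as drawn, either one is a 1,3-dipolar cycloaddition of a sulfine (a thiocarbonyl oxide) to an alkene.

The single change between the two structures is the group on C4: a three-membered carbocycle, joined through one of its carbons, in the cyclopropyl member, and a carbon bearing two fluorines and one hydrogen in the difluoromethyl member. The left-hand side of each reaction holds two molecules. One is the same sulfine in both members: C9 carries an isopropyl group and a hydrogen and is doubly bonded to S6, and S6 is bonded to O3, with a formal positive charge on S6 and a formal negative charge on O3. The other is an alkene with its double bond between C4 and C7, where C7 is a methylene end and C4 carries a methyl group and the changed group. The right-hand side holds one uncharged molecule, a five-membered ring running through C9, S6, O3, C7 and C4. Two bonds are new there, C9-C4 and O3-C7. C9-S6 drops to a single bond, and C4-C7 drops to a single bond. On each side the changed group sits directly on C4, an atom whose bonds change: an alkene carbon on the left, a ring carbon on the right.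

The structures of reactants and products were optimised once, in the gas phase, and both media use them; reaction energies are ranked with their signs, the more negative being the lower, and not ranked at 1.0 kcal/mol or less apart; right-hand side less left-hand side, taken between the separate, relaxed molecules of the two sides: that is either member's reaction energy; the four reaction energies are electronic energies, computed at B3LYP-D3(BJ)/def2-SVP. Taken in the gas phase, the reaction energy is -39.8 kcal/mol in the cyclopropyl member's case and -42.7 kcal/mol in the difluoromethyl member's, so that the difluoromethyl member lies 2.9 kcal/mol lower. The cyclopropyl member's reaction energy in a conductor-like polarizable continuum model of toluene amounts to -38.3 kcal/mol, the difluoromethyl member's to -40.6 kcal/mol: a difference of 2.3 kcal/mol, and the difluoromethyl member lies lower. On paper, the difluoromethyl member's reaction forwards and the cyclopropyl member's backwards add up to an exchange, whose energy is the difluoromethyl member's reaction energy less the cyclopropyl member's. As the medium changes, the cyclopropyl member's reaction energy shifts by +1.5 kcal/mol, the difluoromethyl member's by +2.1 kcal/mol; the difference was -2.9 kcal/mol and becomes -2.3 kcal/mol: a change of 0.6 kcal/mol. In this class, where 480 pairs of 376 reactions are counted, 0.3 kcal/mol is the median size of a difference's change, 1.8 kcal/mol that of a reaction energy's shift; in eight pairs out of ten the change is 0.5 kcal/mol or less; for the 374 pairs that can be ranked in the gas phase, the ranking in the conductor-like model of toluene is the same in 364, reversed in none and too close to call in 10; this pair is part of that count. If a further pair from the class is to be judged, estimate the difference in the conductor-like model of toluene by the one in the gas phase; eight times out of ten the two lie within 0.5 kcal/mol; the ranking is kept in 364 of 374 ranked pairs; for a single reaction energy the median shift is 1.8 kcal/mol, two times the difference's 0.3 kcal/mol or more; whether the continuum model is right in itself, these counts do not say. For this pair the rule is off by 0.6 kcal/mol, a miss outside the 0.5 kcal/mol that covers eight pairs in ten; and the difluoromethyl member keeps the lower reaction energy from the gas phase to the conductor-like model of toluene.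

How often such an estimate holds was counted on some computed cases of the class; for further cases it may hold less often.

Oxidised sulfur needs a larger basis than def2-SVP. B3LYP-D3(BJ)/def2-SVP puts the gas-phase reaction energies too low: on the same geometries ωB97M-V/def2-TZVP gives -31.7 kcal/mol for the cyclopropyl member and -32.6 kcal/mol for the difluoromethyl member. By those values the two reaction energies are too close to rank. In toluene, by the same solvent shifts as above, they become -30.2 kcal/mol for the cyclopropyl member and -30.5 kcal/mol for the difluoromethyl member, so there the two reaction energies are too close to rank.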